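Reading this as someone who makes such compounds, I start with what is on the page: `O=[C:3]=[C:7](F)F.CCOC(=O)[C:6]#[C:1]C(F)(F)F>>CCOC(=O)[C:6]1=[C:1](C(F)(F)F)[C:3](=O)[C:7]1(F)F`. The left-hand partner is small. C3 carries the oxygen and is double-bonded to C7, and C7 carries two fluorines. The right-hand partner is a triple bond between C6 and C1 with a group at each end. C6 holds the ethyl ester group, attached through its carbonyl carbon, and C1 holds the trifluoromethyl group. Neither of those carbons has a hydrogen. As drawn, from left to right, this step is a [2+2] cycloaddition of a ketene with an alkyne to a cyclobutenone.

The drawing joins C7 to C6 and C3 to C1, two new bonds. So the carbonyl carbon C3 ends up next to the carbon with the trifluoromethyl group, and the carbon with the two fluorines ends up next to the carbon with the ester. In the drawing C7-C3 drops to a single bond. C1-C6 is drawn triple on the left and double on the right. The fluorines, the ester group, the trifluoromethyl group and the oxygen on C3 all stay where they were. Every atom on the left turns up on the right, and the product as drawn holds a four-membered ring.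

Two things about the numbers need saying at the outset. Unless something else is named, barriers are counted from the complex of the two partners and given in electronic energy, in the gas phase, at B3LYP-D3(BJ)/def2-SVP. By bond order is meant the Wiberg bond order in the IAO basis, by charge the IAO charge.

Now the path itself. Where does the transition state lie? The transition state comes at 11% of the stretch of the path in which the bonds change. The atoms to look at there are C7 and C6, then C3 and C1. In the calculation, 11% of the way along the stretch of the path in which the bonds change, the electronic energy at B3LYP-D3(BJ)/def2-SVP in the gas phase lies 12.3 kcal/mol above the complex of the two partners; C7-C6 measures 2.83 Å (bond order 0.09), C3-C1 measures 2.05 Å (0.29). The calculation gives a 12.3 kcal/mol barrier at B3LYP-D3(BJ)/def2-SVP in the gas phase, in electronic energy, above the complex of the two partners for this step. Beside it stands a 15.6 kcal/mol barrier at ωB97M-V/def2-TZVP//B3LYP-D3(BJ)/def2-SVP in the gas phase, in electronic energy, above the complex of the two partners.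

How far have the bond changes come at the transition state? Judged by how far the bond changes have come at the transition state, 19% on average (under 40% early, over 60% late), the transition state is early; the per cent of the stretch says where it lies on the way, which is another measure. Do C7-C6 and C3-C1 change together or one after the other? Along the path C7-C6 lags behind C3-C1. The path runs in two stages through a single transition state, with no minimum between them. At what point of the stretch does each reach the middle of its change? C3-C1 reaches half of its change at 16% of the stretch of the path in which the bonds change, and C7-C6 reaches half of its change at 70% of that stretch.

Now C7-C6 is the bond to watch, with C3-C1 beside it. 76% of the way along the stretch of the path in which the bonds change, the electronic energy at B3LYP-D3(BJ)/def2-SVP in the gas phase lies 10.9 kcal/mol below the complex of the two partners; C7-C6 measures 2.07 Å (bond order 0.57), C3-C1 measures 1.52 Å (0.89). The path goes on beyond the point at 76% of that stretch: the energy there is still 56.6 kcal/mol above the minimum at the product end of the path. The step as a whole carries a reaction energy of -67.5 kcal/mol at B3LYP-D3(BJ)/def2-SVP in the gas phase, in electronic energy, between the minima at the two ends of the path.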